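An acetamido group and an ether oxygen sit at the two ends of a carbon-carbon double bond in this reactant, drawn with its product as `CC(=O)N/[CH:9]=[CH:2]/[O:1][CH2:7]/[CH:8]=[CH:6]\C>>CC(=O)N[C@@H:9]([C@H:6](C)[CH:8]=[CH2:7])[CH:2]=[O:1]`. The acetamido nitrogen is bonded to C9 and the ether oxygen O1 to C2, so C9 and C2 are the two carbons of that double bond, with the nitrogen and O1 trans across it. On its other side O1 carries C7, a methylene group, and C7 is joined to C8. C8 is double-bonded to C6, and C6 bears a methyl group, cis to C7 across this second double bond. The reactant is thus an allyl vinyl ether, and its chain runs C9, C2, O1, C7, C8, C6: six atoms in a row, with a double bond at each end and the O1-C7 single bond in the middle.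

C9 and C6, the two ends of this chain, share no bond in the reactant. In the product they do: C9-C6 is the new bond, and O1-C7 is lost. One bond forms, one breaks, and both double bonds shift along the chain, as in a Claisen rearrangement. C2 becomes an aldehyde carbon, doubly bonded to O1, and C7 and C8 become a vinyl group with a methylene end. C9 then bears the acetamido nitrogen, C2 and C6, and C6 bears the methyl group, C8 and C9, so the product has two adjacent stereocentres as drawn. No bond of the acetamido group changes. The optimised saddle point has the reacting atoms in a ring of six atoms, a boat.

Energies are electronic, at B3LYP-D3(BJ)/def2-SVP; the barrier is counted from the minimum at the reactant end of the path; each number in a solvent rests on single points at the gas-phase geometries and is set against the gas phase; 0.5 kcal/mol or less counts as about the same. The calculation gives this step a barrier of 27.5 kcal/mol in the gas phase. For acetonitrile, the conductor-like model lowers the barrier by 1.1 kcal/mol; SMD lowers it by 0.5 kcal/mol: the second counts as about the same as in the gas phase. For toluene, the conductor-like model lowers the barrier by 0.6 kcal/mol; SMD lowers it by 0.3 kcal/mol: the second counts as about the same as in the gas phase. Between the two solvents in the conductor-like model the barrier differs by 0.5 kcal/mol, which counts as about the same. Charges are IAO charges. The labelled atoms are, as drawn, O1, C2, C9, C6, C8 and C7: C9-C6 forms, O1-C7 breaks, C2-O1 rises to a double bond, C7-C8 rises to a double bond, C9-C2 drops to a single bond and C8-C6 drops to a single bond. The labelled atoms bear 0.22 e more charge, whatever its sign, at the transition state than at the reactant end of the path. Take the 2,962 steps computed alike whose labelled atoms bear over 0.10 e more charge, signs aside, at the transition state: in every 100 of them acetonitrile in the conductor-like model lowers the barrier in 71, leaves it about the same in 20 and raises it in 9; this step is among the 71 with the lower barrier; in SMD acetonitrile leaves this step's barrier about the same.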